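One partner, `[CH:5]#[N+:1][NH-:8]`, carries a single hydrogen on each end atom: C5 has one and N8 has one. N1 between them bears the positive charge, and N8 bears the negative one. The other partner, `CC(=O)OCC/[CH:9]=[N:6]/C`, has a methyl group on N6, and on C9 a hydrogen and a two-carbon chain that ends in an acetate ester. Written out, the step is `[CH:5]#[N+:1][NH-:8].CC(=O)OCC/[CH:9]=[N:6]/C>>CC(=O)OCC[C@@H:9]1[NH:8][N:1]=[CH:5][N:6]1C`. C5-N6 is a new bond, N8-C9 is a new bond, N1-C5 drops from a triple to a double bond, and N6-C9 drops to a single bond. The product `CC(=O)OCC[C@@H]1NN=CN1C` has a five-membered ring. As drawn, from left to right, this step is a 1,3-dipolar cycloaddition of a nitrile imine to an imine.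

For a chemist planning a run, the question is plain: how high is the barrier? And which number do I quote, when one saddle point can be counted in several kinds of energy and from more than one starting point?

The level is ωB97M-V/def2-TZVP//B3LYP-D3(BJ)/def2-SVP in the gas phase, the energies are given in electronic energy and a barrier is counted from the separated molecules, unless something else is named. Start with the plain number: the saddle point stands at a barrier that comes to 6.7 kcal/mol above the separated molecules, in electronic energy at ωB97M-V/def2-TZVP//B3LYP-D3(BJ)/def2-SVP in the gas phase. Zero-point energy is the vibrational energy that a molecule keeps even at absolute zero. Put that term in and we have a barrier that comes to 8.2 kcal/mol above the separated molecules, in electronic energy with zero-point energy at ωB97M-V/def2-TZVP//B3LYP-D3(BJ)/def2-SVP in the gas phase. Next on the ladder stands a barrier that comes to 7.7 kcal/mol above the separated molecules, in enthalpy at ωB97M-V/def2-TZVP//B3LYP-D3(BJ)/def2-SVP in the gas phase. Then we reach a barrier that comes to 19.2 kcal/mol above the separated molecules, in free energy (harmonic, 1 atm) at ωB97M-V/def2-TZVP//B3LYP-D3(BJ)/def2-SVP in the gas phase. Treating the low modes differently, we get a barrier that comes to 20.0 kcal/mol above the separated molecules, in free energy (low modes after Grimme, 1 atm) at ωB97M-V/def2-TZVP//B3LYP-D3(BJ)/def2-SVP in the gas phase. The standard state is the last thing to change, and for the harmonic treatment it gives a barrier that comes to 17.3 kcal/mol above the separated molecules, in free energy (harmonic, 1 M) at ωB97M-V/def2-TZVP//B3LYP-D3(BJ)/def2-SVP in the gas phase. With the low modes treated again, the calculation has a barrier that comes to 18.1 kcal/mol above the separated molecules, in free energy (low modes after Grimme, 1 M) at ωB97M-V/def2-TZVP//B3LYP-D3(BJ)/def2-SVP in the gas phase.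

From where should the count begin? The two partners meet in a complex at the reactant end of the path, and that minimum is a starting point of its own. Measured from it, the saddle point stands at a barrier that comes to 11.3 kcal/mol above the complex of the two partners, in electronic energy at ωB97M-V/def2-TZVP//B3LYP-D3(BJ)/def2-SVP in the gas phase. The free-energy count from the same place gives a barrier that comes to 12.8 kcal/mol above the complex of the two partners, in free energy (harmonic, 1 M) at ωB97M-V/def2-TZVP//B3LYP-D3(BJ)/def2-SVP in the gas phase.

Where does the step lead? The step shows a reaction energy that comes to -49.3 kcal/mol between the minima at the two ends of the path, in electronic energy at B3LYP-D3(BJ)/def2-SVP in the gas phase. It also shows a reaction energy that comes to -56.7 kcal/mol between the minima at the two ends of the path, in electronic energy at ωB97M-V/def2-TZVP//B3LYP-D3(BJ)/def2-SVP in the gas phase.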